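First thought on seeing `C/[CH:6]=[CH:2]/[CH:1]=[CH2:4].O=C1OCC[C:7]1=[CH2:9]>>C[C@H:6]1[CH:2]=[CH:1][CH2:4][CH2:9][C@:7]12CCOC2=O`: which ends of the two molecules are paired, and what sits on each end? The step drawn here, read from left to right, is a Diels-Alder reaction. In the drawing, partner A is `[CH2:4]=[CH:1]/[CH:2]=[CH:6]/C`, which bears C1, C2, C4 and C6, and partner B is `[CH2:9]=[C:7]1CCOC1=O`, which bears C7 and C9. C4 is the unsubstituted methylene end of partner A, and C6 at the other end carries the methyl group. C9 is the methylene end of the exocyclic double bond of partner B. C7 lies in the five-membered lactone ring and is bonded to the carbonyl carbon. Two bonds form, C4-C9 and C6-C7, and a ring of six carbons closes. C7 has no hydrogen, so in the product it is bonded to four carbons and is shared by both rings. In the drawn product C1-C2 rises to a double bond, C4-C1 and C2-C6 drop to single bonds, and C9-C7 drops to a single bond.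

The forecaster reasoned that the unsubstituted ends C4 and C9 could approach closely. It argued that C6 and C7 would be the harder pair to bring together, since C6 would bring its methyl group and C7 would become a quaternary carbon beside the carbonyl group. It judged C4 the electron-rich end of partner A and C9 the electron-poor end of partner B. The forecaster concluded that the orbital match would favour a tight C4-C9 as well. It pictured a transition state with two clearly unequal forming bonds. It expected C4-C9 to be clearly shorter than C6-C7 and fixed a distance for each.

The forecaster thought the ester group of partner B would activate the double bond. It reasoned that joining two molecules into one would add an entropy cost in free energy to the electronic barrier. It assumed that the methyl group near the lactone ring would raise the barrier slightly on the endo path. The forecaster concluded with a single free-energy figure. It reasoned that a strongly exergonic step with bonds still long should have an early transition state.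

The calculation starts with the geometry. The optimised transition state is the endo one, and its reacting atoms form a ring of six atoms. Its geometry has C4-C9 at 2.06 Å at the transition state; the forecast of 2.12 Å for C4-C9 came out 0.06 Å too long, which counts as a hit. At the other new bond, the same structure has C6-C7 at 2.55 Å. The forecast of 2.50 Å for C6-C7 came out 0.05 Å too short, which counts as a hit. For comparison, the path closes with C4-C9 at 1.54 Å at the product end of the path and C6-C7 at 1.58 Å.

To follow the bonding, note that charges are IAO charges and bond orders are Wiberg bond orders in the IAO basis, at B3LYP-D3(BJ)/def2-SVP. The two new bonds carry a bond order of 0.47 for C4-C9 at the transition state and a bond order of 0.22 for C6-C7. Inside partner A the saddle point has a bond order of 1.36 for C1-C2, a bond order of 1.44 for C4-C1 and a bond order of 1.54 for C2-C6. Partner B shows a bond order of 1.43 for C9-C7. Expressed as progress, C4-C9 stands at 47% of its change in bond order, and C6-C7 stands at 24% of its change in bond order. For the pair, the two forming bonds have made 35% of their change in bond order on average, and the calculation reports a synchronicity of 0.68 at the transition state. The blind forecast that the transition state would be early holds: the transition state is early.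

From here on, unless the sentence names something else, read every energy as free energy (harmonic, 1 atm) at PBE0-D3(BJ)/def2-TZVP on geometries from B3LYP-D3(BJ)/def2-SVP in the gas phase and every barrier as measured from the separated molecules. For the step as a whole the calculation has a -26.5 kcal/mol reaction energy between the separate, relaxed molecules of the two sides, in free energy (harmonic, 1 atm) at PBE0-D3(BJ)/def2-TZVP//B3LYP-D3(BJ)/def2-SVP in the gas phase. On the orbitals of the two separate partners, the gap from the HOMO of partner A to the LUMO of partner B at B3LYP-D3(BJ)/def2-SVP, 4.7 eV, is smaller than the gap from the HOMO of partner B to the LUMO of partner A at B3LYP-D3(BJ)/def2-SVP, 6.7 eV. The electronic side of the barrier can be split by partner: the 18.4 kcal/mol of electronic energy to distort partner A, the 11.3 kcal/mol of electronic energy to distort partner B and the electronic interaction energy of -18.6 kcal/mol between them add up to the barrier of 11.1 kcal/mol in electronic energy above the separated molecules at B3LYP-D3(BJ)/def2-SVP in the gas phase. Turning to the free energy, with the saddle point and the minima on both sides kept as optimised at B3LYP-D3(BJ)/def2-SVP, the barrier in free energy (harmonic, 1 atm) above the separated molecules in the gas phase comes to 26.0 kcal/mol at B3LYP-D3(BJ)/def2-SVP, 30.1 kcal/mol at B3LYP-D3(BJ)/def2-TZVP, 31.7 kcal/mol at ωB97X-D/6-311+G(d,p), 33.5 kcal/mol at ωB97X-D/def2-TZVP and 27.5 kcal/mol at PBE0-D3(BJ)/def2-TZVP. The blind forecast of 27.5 kcal/mol for the barrier in free energy (harmonic, 1 atm) above the separated molecules at PBE0-D3(BJ)/def2-TZVP//B3LYP-D3(BJ)/def2-SVP in the gas phase came out exactly right, which counts as a hit.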